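`COc1cccc([N:9]=[N+:6]=[N-:4])c1.O=C[CH:7]=[CH2:8]`

Let us start at the left of the board and read the groups off the two molecules. N9 carries the aryl ring, whose methoxy group stands meta to N9; N6 lies between N9 and the terminal nitrogen N4. On the other partner, C7 bears the aldehyde group and C8 is a bare methylene end. Here is the step as drawn: `COc1cccc([N:9]=[N+:6]=[N-:4])c1.O=C[CH:7]=[CH2:8]>>COc1cccc([N:9]2[N:6]=[N:4][C@@H:7](C=O)[CH2:8]2)c1`. Two bonds must form, N9-C8 and N4-C7, and a ring of five atoms closes in the product. In the same step C8-C7 drops to a single bond, and so does N9-N6. As drawn, from left to right, this step is a 1,3-dipolar cycloaddition of an azide to an alkene.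

Now we come to the questions for this saddle point. What number do we write down as its barrier? Which kind of energy do we quote, and from what zero do we count it? We need a convention before we write anything. Unless something else is named, an energy here is an electronic energy at ωB97M-V/def2-TZVP on geometries from B3LYP-D3(BJ)/def2-SVP in the gas phase and a barrier is counted from the separated molecules.

Our first entry is a barrier of 16.9 kcal/mol in electronic energy above the separated molecules at ωB97M-V/def2-TZVP//B3LYP-D3(BJ)/def2-SVP in the gas phase. We keep the same saddle point and the same zero, and we go through the kinds of energy one at a time. With zero-point energy included, the entry is a barrier of 18.2 kcal/mol in electronic energy with zero-point energy above the separated molecules at ωB97M-V/def2-TZVP//B3LYP-D3(BJ)/def2-SVP in the gas phase. The enthalpy column holds a barrier of 17.6 kcal/mol in enthalpy above the separated molecules at ωB97M-V/def2-TZVP//B3LYP-D3(BJ)/def2-SVP in the gas phase. For free energy, the calculation has a barrier of 30.2 kcal/mol in free energy (harmonic, 1 atm) above the separated molecules at ωB97M-V/def2-TZVP//B3LYP-D3(BJ)/def2-SVP in the gas phase. Next we take up the soft vibrations. The treatment of low modes after Grimme gives each vibration an entropy between that of a harmonic oscillator and that of a free rotor, closer to the rotor the softer the vibration, while zero-point energy and enthalpy stay harmonic. That treatment brings a barrier of 31.3 kcal/mol in free energy (low modes after Grimme, 1 atm) above the separated molecules at ωB97M-V/def2-TZVP//B3LYP-D3(BJ)/def2-SVP in the gas phase. Then we change the standard state. The harmonic entry becomes a barrier of 28.3 kcal/mol in free energy (harmonic, 1 M) above the separated molecules at ωB97M-V/def2-TZVP//B3LYP-D3(BJ)/def2-SVP in the gas phase, and the entry with treated low modes becomes a barrier of 29.4 kcal/mol in free energy (low modes after Grimme, 1 M) above the separated molecules at ωB97M-V/def2-TZVP//B3LYP-D3(BJ)/def2-SVP in the gas phase.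

Every count up to now starts at the separated molecules. The two partners also form a complex, and that gives us a second zero. How far apart do the two zeros lie? Counted from the complex of the two partners the barrier in electronic energy at B3LYP-D3(BJ)/def2-SVP in the gas phase is 5.4 kcal/mol higher than counted from the separated molecules. The depth of the complex is no sharp number here: in a double-zeta basis close partners borrow each other's basis functions, and that lowers both the complex and the transition state by a few kcal/mol against the separated molecules. Now we go back to our list and write the entries for the complex beside the others.

The complex as zero gives a barrier of 19.8 kcal/mol in electronic energy above the complex of the two partners at ωB97M-V/def2-TZVP//B3LYP-D3(BJ)/def2-SVP in the gas phase. For free energy, the same zero carries a barrier of 22.2 kcal/mol in free energy (harmonic, 1 M) above the complex of the two partners at ωB97M-V/def2-TZVP//B3LYP-D3(BJ)/def2-SVP in the gas phase.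

Last, we look at where the step leads. The step has a -24.6 kcal/mol reaction energy in electronic energy between the minima at the two ends of the path at ωB97M-V/def2-TZVP//B3LYP-D3(BJ)/def2-SVP in the gas phase. It also has a -19.6 kcal/mol reaction energy in electronic energy between the minima at the two ends of the path at B3LYP-D3(BJ)/def2-SVP in the gas phase.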